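Which bonds have to be made and broken, by atom label, in `C[C:6](=[CH2:7])[CH3:3].[NH:5]=[CH2:4]>>C[C:6]([CH2:7][CH2:4][NH2:5])=[CH2:3]`? Sorted by what happens to the bonds, this step stands with steps that start from two molecules, from a public data set, recomputed at one level, in which likewise a carbon-carbon bond forms, a hydrogen-nitrogen bond forms, a carbon-hydrogen bond breaks, a carbon-carbon single bond becomes a double bond, a carbon-carbon double bond becomes a single bond and a carbon-nitrogen double bond becomes a single bond. The class takes in which changing bonds share an atom and leaves out all else in a structure; in size the members go up to 10 non-hydrogen atoms.

Note to self, the partners first. `[CH2:7]=[C:6](C)[CH3:3]` is an alkene with four carbons: C6 carries a double bond to the methylene carbon C7 and two methyl groups, and one of those methyl groups is C3, which holds H3. `[CH2:4]=[NH:5]` is an imine: the methylene carbon C4 is double-bonded to N5, and N5 bears one hydrogen. Two bonds form, C4-C7 and N5-H3, and one breaks, C3-H3. C6-C7 drops to a single bond, C3-C6 rises to a double bond, and C4-N5 drops to a single bond. At the saddle point the reacting atoms form a ring of six atoms: C3, H3, N5, C4, C7 and C6. What is new in `[CH2:3]=[C:6](C)[CH2:7][CH2:4][NH2:5]`: C7 and C4 are now adjacent methylene groups, a two-carbon link from C6 to N5. N5 is an amino group bearing the former H3 and its own hydrogen, and C3 is a methylene end double-bonded to C6.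

Measured from the separated molecules, the two barriers share one level, B3LYP-D3(BJ)/def2-SVP, which also gave geometries and harmonic frequencies; each gas counts as ideal, 1 atm, 298.15 K; in this class two molecules meet at the saddle point. The Gibbs free energy of activation is the electronic barrier plus the changes in zero-point energy and thermal enthalpy, plus the entropy term, which is minus the temperature times the change in entropy. +10.8 kcal/mol: that is the correction of this step, whose barrier is 20.9 kcal/mol in electronic energy and 31.7 kcal/mol in free energy. Two molecules become one unit at the saddle point, so free motion turns into vibration: the entropy term alone comes to +12.3 kcal/mol. +11.7 kcal/mol is the median correction over 34 of the class's steps, and +10.7 kcal/mol to +12.2 kcal/mol holds four in five of them; the step told here lies inside that range. To estimate a further step of this class, add 11.7 kcal/mol to its electronic barrier and expect to be within 1.0 kcal/mol, as for at least four in five counted steps. Checked on this step itself: 32.6 kcal/mol from the rule, 31.7 kcal/mol from the calculation, a distance of 0.9 kcal/mol, inside the margin. On the same geometries the more reliable ωB97M-V/def2-TZVP gives this step an electronic barrier of 28.8 kcal/mol.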